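Look at the reactant `C/[C:7]([C:3]#N)=[C:6](\O)[O:9]N` before anything else. What sits on the reacting atoms? C7 carries a methyl group and the cyano carbon C3. Its partner across the double bond, C6, carries a hydroxyl group and the oxygen O9, and O9 in turn holds an amino group. Now look at the two products, `C[C:7]#[C:6]O` and `N#[C:3][O:9]N`. Which bonds have to change to get there? C7-C3 breaks, so the cyano group leaves its carbon. C6-O9 breaks, so the aminooxy group leaves the neighbouring carbon. O9-C3 forms, and the two departing groups go off joined to each other. What is left behind is the carbon pair with its methyl and hydroxyl groups, drawn in the product with a triple bond. You can write the whole event as `C/[C:7]([C:3]#N)=[C:6](\O)[O:9]N>>C[C:7]#[C:6]O.N#[C:3][O:9]N`.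

Which atoms take part at the saddle point? C3, C7, C6 and O9, and there they form a ring of four atoms.

The saddle point and the minima on both sides of it were optimised at B3LYP-D3(BJ)/def2-SVP in the gas phase. Every other level you will meet today is a single point on those geometries. So here are the questions for you. How high is the barrier of this step? How far does the number move when the level changes, and in which direction?

One convention, so that you read each value correctly: energies are given in electronic energy at B3LYP-D3(BJ)/def2-SVP in the gas phase, unless something else is named, and a barrier is counted from the minimum at the reactant end of the path.

Start with the shifts, each counted from the level of the geometries. Take away the dispersion term and keep everything else: in electronic energy in the gas phase, the change from B3LYP-D3(BJ)/def2-SVP to B3LYP/def2-SVP//B3LYP-D3(BJ)/def2-SVP lowers the barrier, counted from the minimum at the reactant end of the path, by 1.1 kcal/mol. What happens on the next level of our series? There, in electronic energy in the gas phase, the change from B3LYP-D3(BJ)/def2-SVP to M06-2X/def2-TZVP//B3LYP-D3(BJ)/def2-SVP raises the barrier, counted from the minimum at the reactant end of the path, by 7.3 kcal/mol. And for the remaining level, in electronic energy in the gas phase, the change from B3LYP-D3(BJ)/def2-SVP to ωB97M-V/def2-TZVP//B3LYP-D3(BJ)/def2-SVP raises the barrier, counted from the minimum at the reactant end of the path, by 5.7 kcal/mol.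

Now you are ready for the barriers themselves, in the same order: on the geometries optimised at B3LYP-D3(BJ)/def2-SVP, the saddle point's and those of the minima on both sides, the barrier in electronic energy above the minimum at the reactant end of the path in the gas phase comes to 97.9 kcal/mol at B3LYP-D3(BJ)/def2-SVP, 96.8 kcal/mol at B3LYP/def2-SVP, 105.2 kcal/mol at M06-2X/def2-TZVP and 103.5 kcal/mol at ωB97M-V/def2-TZVP.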